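Start at the reactant end of the path, before any bond has started to change. You have the reaction as drawn in front of you: `CCC(=O)c1ccc[c:1]([N+:5]#[C-:9])c1>>CCC(=O)c1ccc[c:1]([C:9]#[N:5])c1`. As drawn, from left to right, this step is a rearrangement of an isocyanide to a nitrile.

What are you looking at on the left? A benzene ring, six carbons, with two groups on it. One is the propanoyl group: a carbonyl carbon joined to the ring on one side and to an ethyl group on the other, with its oxygen doubly bonded. The other is the isocyano group, and this is where your attention belongs. C1 is the ring carbon that carries it. The group is attached through nitrogen: C1 is bonded to N5, and N5 is triply bonded to the terminal carbon C9. Formal charges are drawn on these two atoms, plus on N5 and minus on C9. C9 has one bonding partner, N5, and carries no hydrogen and no substituent.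

What stands around the reacting atoms? C1 has two ring neighbours, and each of them carries a hydrogen. The propanoyl group sits meta to C1, so one ring carbon, itself bearing a hydrogen, separates C1 from the ring carbon that holds the propanoyl group.

Now the right-hand side. What is different? You find the same ring, the same propanoyl group in the same place, and the same atoms in all. C1 now holds C9, and C9 is triply bonded to N5, which stands at the end of the chain as the nitrogen of a cyano group. The formal charges are gone. The two-atom unit has turned end for end on the ring.

Which bonds have to change for that? Two of them. C1-C9 forms, a new carbon-carbon bond between the ring and the carbon that was terminal. C1-N5 breaks, and the ring loses its link to nitrogen. The link between the two atoms of the unit is drawn triple on both sides. One molecule goes in and one comes out, and C1 is the ring atom holding the unit at both ends of the path. Keep your eye on those two bonds, C1-C9 and C1-N5, as you go along the path from one end to the other.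

How far a bond has come means the share that it has made of its change in Wiberg bond order between the path's two ends; energies are electronic, at B3LYP-D3(BJ)/def2-SVP, in the gas phase, counted from the minimum at the reactant end of the path. The step has a barrier of 42.1 kcal/mol and a reaction energy of -19.2 kcal/mol. The saddle point in numbers: C1-C9 1.64 Å (bond order 0.69) and C1-N5 1.79 Å (bond order 0.44). On the mean the two forming and breaking bonds have come 61% of their way at the saddle point; the 195 steps of its class computed alike show a median of 61%, eight of ten between 53% and 62%: this step lies at that median. Its class beside two others computed alike, in the order of their median reaction energies; each gives that median and the median of how far the bonds have come at the saddle points: a 1,3-dipolar cycloaddition of a nitrile ylide to an alkene, 166 steps: -61.9 kcal/mol, 23%; this step's class, 195 steps: -19.3 kcal/mol, 61%; a 1,5-electrocyclisation of a vinyldiazo compound to a 3H-pyrazole, 58 steps: -2.4 kcal/mol, 41%. In this step's class the bonds have come within 8 points of the class's median in eight of ten or more of the steps: so much to allow for on a next step of the class. At the more reliable ωB97M-V/def2-TZVP the median reaction energy for the 1,3-dipolar cycloaddition of a nitrile ylide to an alkene would be about -70 kcal/mol in place of -61.9 kcal/mol. At ωB97M-V/def2-TZVP the median reaction energy for the 1,5-electrocyclisation of a vinyldiazo compound to a 3H-pyrazole would be about -9 kcal/mol in place of -2.4 kcal/mol.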